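`C[C:3]1(C)[CH:4]=[CH:5][CH:1]=[CH:7][S:9]1>>C[C:3](C)=[CH:4]/[CH:5]=[CH:1]\[CH:7]=[S:9]`

`CC(=O)O[C:4]1=[CH:5][CH:1]=[CH:7][S:9][C:3]1(C)C>>CC(=O)O[C:4](/[CH:5]=[CH:1]\[CH:7]=[S:9])=[C:3](C)C`

One class holds both reactions shown: taken from left to right as drawn, either one is a six-electron ring opening of a 2H-thiopyran, in which the bond from sulfur to the saturated ring carbon breaks, to an open-chain thiocarbonyl compound with a cis middle double bond.

Same in both: the left-hand side is a six-membered ring holding one sulfur and a saturated carbon with two methyl groups, and the right-hand side is an open chain with a thiocarbonyl group at one end and the two methyl groups at the other. Labels, for my later self: the ring runs S9, C3, C4, C5, C1, C7 and back to S9, with the methyl groups on C3. On the right the chain runs C3, C4, C5, C1, C7, S9, and S9-C3 is gone: that is the one bond that breaks. Drawn double on the right and single on the left: S9-C7, C3-C4 and C5-C1. Drawn single on the right and double on the left: C4-C5 and C1-C7. One group differs. The hydrogen member has a hydrogen on C4; the acetoxy member has an acetoxy group there, joined to C4 through an oxygen. That group stands on C4 on both sides, directly on an atom whose bonds change, and C4 is bonded to C3, the carbon that has lost sulfur on the right.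

The structures of reactants and products were optimised once, in the gas phase, and both media use them; right-hand side less left-hand side, taken between the reactant and the product, each at its lowest located minimum: that is either member's reaction energy; neither the kind of energy nor the level changes: each number is an electronic reaction energy at B3LYP-D3(BJ)/def2-SVP; reaction energies are ranked with their signs, the more negative being the lower, and not ranked at 1.0 kcal/mol or less apart.

The hydrogen member has a reaction energy of 10.9 kcal/mol in the gas phase, the acetoxy member one of 13.2 kcal/mol, so that the hydrogen member lies 2.3 kcal/mol lower.

In a conductor-like polarizable continuum model of acetonitrile the hydrogen member shows a reaction energy of 8.2 kcal/mol, the acetoxy member one of 10.5 kcal/mol; the hydrogen member's reaction energy is the lower of the two, by 2.3 kcal/mol.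

The difference, the acetoxy member's reaction energy less the hydrogen member's, is itself a reaction energy: that of a formal exchange, the acetoxy member's reaction run forwards and the hydrogen member's run backwards.

The hydrogen member's reaction energy shifts by -2.7 kcal/mol between the gas phase and the conductor-like model of acetonitrile; the acetoxy member's shifts by -2.7 kcal/mol; the difference is +2.3 kcal/mol both times: unchanged to the tenth.

The count for this class covers 222 pairs built from 205 reactions: this change of medium shifts a reaction energy by 1.5 kcal/mol and the difference within a pair by 0.6 kcal/mol, median sizes; in eight pairs out of ten the difference changes by at most 1.3 kcal/mol; of 181 pairs with a lower member in the gas phase, that member is still the lower in the conductor-like model of acetonitrile in 173, the other one in none, and the call is too close in 8; this pair is part of that count.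

Looking ahead to the next pair of this class, take the difference as it stands in the gas phase and use that value in the conductor-like model of acetonitrile: eight pairs out of ten stay within 1.3 kcal/mol; the lower member stays the lower in 173 of 181 pairs that can be ranked; for a single reaction energy the median shift is 1.5 kcal/mol, two times the difference's 0.6 kcal/mol or more; what is measured is the change of medium, not the error of the continuum model.

The rule holds exactly here: the difference is the same to the tenth at both settings; and the hydrogen member keeps the lower reaction energy from the gas phase to the conductor-like model of acetonitrile.

How often such an estimate holds was counted on some computed cases of the class; for further cases it may hold less often.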